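The forecaster saw only the drawn structures, the list of bonds that change, and what was asked. It saw no energy, no length and no bond order. The reactant is `CCCN/C(C)=C\O`, the product `[CH2-]/[NH+]=C(/C)[C@H](O)CC`, and with labels the step is `C/[C:1](=[CH:6]/O)[NH:3][CH2:4][CH2:7]C>>C/[C:1]([C@H:6](O)[CH2:7]C)=[NH+:3]/[CH2-:4]`.

What do the structures say by themselves? C7 heads an ethyl group and is bonded to C4, the methylene carbon on N3. In the product C7 is bonded to C6, the carbon that bears the hydroxyl group. C4-C7 breaks and C7-C6 forms. The product is drawn with a positive formal charge on N3 and a negative one on C4. The reacting atoms C7, C4, N3, C1 and C6 form a ring of five atoms at the transition state.

How high did the forecaster think the climb would be? The forecaster reasoned that a bond between saturated carbons is cut while no leaving group helps the departing end. It reasoned that the separated charges of the product would find poor support in the gas phase. The migrating ethyl group would also have to swing across the framework of N3, C1 and C6. A barrier above those of ordinary pericyclic shifts was therefore expected.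

Where did it place the saddle point? The forecaster assumed that the product lies high above the reactant, so the transition state should look like the product. The breaking bond was expected to be stretched already, and the forming bond was expected to be the shorter of the two.

Now the geometry of the optimised saddle point. For the new bond the calculation finds a C7-C6 distance of 2.28 Å at the transition state. The forecast of 2.10 Å for C7-C6 was 0.18 Å too short.

The bond that is given up comes next, with a C4-C7 distance of 2.39 Å. On this second length, the forecast of 2.20 Å for C4-C7 was 0.19 Å too short.

How far have the two bonds come? A word on definitions belongs here: the charges are IAO charges and the bond orders are of Wiberg's kind, in the IAO basis, at B3LYP-D3(BJ)/def2-SVP. By that count, C7-C6 stands at 43% of its change in bond order at the transition state, and C4-C7 stands at 59% of its change in bond order. In the calculation, on average the two forming and breaking bonds stand at 51% of their change in bond order. As to the place of the saddle point on the path, the blind forecast that the transition state would be late does not hold: the saddle point is central.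

What remains is the energy. The convention is this: barriers are counted from the minimum at the reactant end of the path; unless something else is named they are given in electronic energy, in the gas phase, at ωB97M-V/def2-TZVP//B3LYP-D3(BJ)/def2-SVP. The product end lies at a 35.3 kcal/mol reaction energy in electronic energy between the minima at the two ends of the path at ωB97M-V/def2-TZVP//B3LYP-D3(BJ)/def2-SVP in the gas phase. The climb to the saddle point comes out as a barrier in electronic energy above the minimum at the reactant end of the path at ωB97M-V/def2-TZVP//B3LYP-D3(BJ)/def2-SVP in the gas phase that comes to 89.7 kcal/mol. Concerning this height, the blind forecast of 65.0 kcal/mol for the barrier in electronic energy above the minimum at the reactant end of the path at ωB97M-V/def2-TZVP//B3LYP-D3(BJ)/def2-SVP in the gas phase was 24.7 kcal/mol too low.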